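What could the forecaster see, and what could it not? It saw the structures and the bonds that change, and it saw no number from the calculation. So we begin where it began, with the drawing: `CC(C)(C)O[C@@:1](Oc1ccccc1)([N@H+:11](Cc1ccc(-c2ccccc2)cc1)[C@@H]1C=C[C@H](O)[C@@H](O)[C@H]1O)[O-:10].[nH:7]1[c:8](=[O:6])cccc1>>[C@H]1(O)[C@H]([C@H]([N:11]([C@@:1](Oc2ccccc2)([OH:10])OC(C)(C)C)Cc2ccc(-c3ccccc3)cc2)C=C[C@@H]1O)O.c1[n:7][c:8](ccc1)[OH:6]`

In kind, the step is a proton relay via 2-pyridone which converts a zwitterionic tetrahedral adduct into the neutral form.

What can be read off the left side? C1 carries a tert-butoxy group, a phenoxy group, the negatively charged O10 and the positively charged N11. N11 bears H11, N7 of the pyridone bears H7, and C8 bears O6. On the right side, the former H7 sits on O10 and the former H11 sits on O6. O10-H7 and H11-O6 form, while N11-H11 and N7-H7 break.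

What would a reader of these structures conclude? The forecaster reasoned that adjacent positive and negative centres on C1 would be very poorly stabilised in the gas phase. It expected the pyridone to bridge the two centres with little heavy-atom motion. The barrier should be mostly the cost of compressing the contacts between the partners. The forecaster assumed that zero-point and free-energy corrections would flatten such proton motions.

For the geometry, the forecaster argued, mistakenly, that the oxyanion O10 would be a far stronger base than the deprotonated ring nitrogen; the positively charged N11 and the other oxygens on C1 make O10 the weaker base. On the forecaster's premise, O10 should pull H7 first. H7 should sit close to the centre between N7 and O10. The departing proton H11 should be less advanced, with N11-H11 only modestly stretched. The forecaster judged that negative charge developing on the pyridone would draw H11 toward O6.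

Now to what has to be known, energies before distances. Both energies and geometries were computed with OrbMol v2 (a neural network potential). The zero is the reactant-side minimum, in gas-phase free energy (Grimme's treatment of low modes, at 298 K and 1 atm); in that minimum the molecules form a single complex.

How do the two sides of the step compare? The calculation finds a 2.1 kcal/mol reaction energy from one end of the path to the other, where the products lie together as one complex. And how high is the saddle point? Here the answer is a barrier of 6.0 kcal/mol. The blind forecast of 3.0 kcal/mol for the barrier ended up 3.0 kcal/mol too low. One conformer and arrangement of the partners was followed, and a lower one may exist.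

Which distances bracket the transferring protons? The reactant has N11-H11 measuring 1.04 Å at the reactant end and N7-H7 at 1.04 Å at the path's reactant end. The product has O10-H7 at 1.00 Å at the end of the path and H11-O6 at 0.99 Å at the path's end.

What is the bonding like between these two pictures? Bond orders are of Wiberg's kind, by GFN2-xTB. Around H7, the saddle point has a bond order of 0.60 for O10-H7 in the transition state and a bond order of 0.25 for N7-H7. Around H11, it has a bond order of 0.64 for N11-H11 and a bond order of 0.24 for H11-O6. The heavy atoms show a bond order of 1.10 for C1-O10, a bond order of 0.83 for N11-C1 and a bond order of 1.35 for O6-C8.

Where exactly do the protons stand? For H7, the optimised structure has an N7-H7 distance of 1.45 Å in the transition structure and O10-H7 at 1.09 Å in the transition state. The guess of 1.22 Å for O10-H7 was 0.13 Å too long. For H11, the same structure has H11-O6 at 1.42 Å at the saddle point and N11-H11 at 1.13 Å at the saddle point. The guess of 1.13 Å for N11-H11 turned out right to the printed digit. The potential aims to copy ωB97M-V/def2-TZVPD. A correction fitted to DFT on like steps lowered the energy of the saddle point by three tenths of a kcal/mol.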